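I start with what sits on the atoms. The diazo compound is `COC(=O)[C:1](C)=[N+:5]=[N-:8]`, and its carbon end, C1, carries a methyl group and an ester group. N5 is the central nitrogen, with the formal plus charge. N8 is the terminal nitrogen, with the formal minus charge and no substituent. The partner is `[CH:7]#[C:9]Cl`. Its two carbons are joined by a triple bond. C9 carries the chlorine and C7 carries the hydrogen.

Now the job. C1 and N8 are the two ends of the diazo unit, and each needs a new bond to one alkyne carbon. That leaves exactly two ways to pair them. The names of the paths say where the chlorine-bearing carbon ends up: bonded to carbon or bonded to nitrogen. On the substituted carbon at carbon path, C1-C9 forms and N8-C7 forms: `COC(=O)[C:1](C)=[N+:5]=[N-:8].Cl[C:9]#[CH:7]>>COC(=O)[C@:1]1(C)[N:5]=[N:8][CH:7]=[C:9]1Cl`. On the substituted carbon at nitrogen path, C1-C7 forms and N8-C9 forms: `COC(=O)[C:1](C)=[N+:5]=[N-:8].Cl[C:9]#[CH:7]>>COC(=O)[C@:1]1(C)[N:5]=[N:8][C:9](Cl)=[CH:7]1`.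

Either way, two bonds form. The rest of the change is shared. C1-N5 drops to a single bond. The alkyne triple bond becomes a double bond in the ring. N5-N8 is drawn double on both sides. The product ring, as drawn, has five atoms: C1, N5, N8 and the two alkyne carbons. The methyl group and the ester group stay on C1 in both products.

Which pairing comes with the lower barrier? Here I can only retell a forecast made from the structures. The forecaster reasoned that the ester group would pull electron density from C1. From that the forecaster mistakenly took C1 for the electrophilic end of the dipole and N8 for the nucleophilic end, though in a diazo compound the nucleophilic end is the carbon. The forecaster argued that chlorine would withdraw from its own carbon, and that N8 should attach at C9. C1 would then pair with the terminal carbon C7. The forecaster thought that this pairing would also keep the chlorine away from a carbon that already carries two groups. The other pairing should pay on both counts. The forecaster expected that the substituted carbon at nitrogen path would have the lower barrier.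

The convention for every energy: unless something else is named, an energy here is an electronic energy at ωB97M-V/def2-TZVP on geometries from B3LYP-D3(BJ)/def2-SVP in the gas phase, and a barrier is counted from the separated molecules. The two barriers: the blind forecast that the substituted carbon at nitrogen path would have the lower barrier does not hold: the barrier in electronic energy above the separated molecules at ωB97M-V/def2-TZVP//B3LYP-D3(BJ)/def2-SVP in the gas phase on the substituted carbon at carbon path, 17.2 kcal/mol, and that on the substituted carbon at nitrogen path, 17.1 kcal/mol, are about the same.

I take the gap on its own. The barrier in electronic energy above the separated molecules at ωB97M-V/def2-TZVP//B3LYP-D3(BJ)/def2-SVP in the gas phase of the substituted carbon at nitrogen path and that of the substituted carbon at carbon path lie 0.1 kcal/mol apart, which counts as about the same. The substituted carbon at nitrogen path and the substituted carbon at carbon path lie too close to name a winner.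

Now the saddle points themselves. Each holds the reacting atoms in a ring of five atoms, and in each the ester carbonyl group is s-trans to the reacting C1-N5 double bond. I need a yardstick for what comes next: the charges are IAO charges and the bond orders are of Wiberg's kind, in the IAO basis, at B3LYP-D3(BJ)/def2-SVP. On the position along the reaction coordinate, the transition state is early in both paths. Next I ask about bond change and about the charges at the two diazo ends. The two paths are about the same in the mean share of their change in bond order that the two forming bonds have made, the charge on C1, the charge on N8 and the synchronicity, all at the transition state.

What differs, as drawn, is which alkyne carbon is bonding to C1. I read the charges on those two carbons. The alkyne pair carries -0.13 e on C9 at the transition state of the substituted carbon at carbon path and -0.25 e on C7. With the partners swapped, the same two carbons carry -0.25 e on C7 at the transition state of the substituted carbon at nitrogen path and -0.14 e on C9.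

I move on to the products. The two rings place the chlorine differently. In `COC(=O)[C@:1]1(C)[N:5]=[N:8][CH:7]=[C:9]1Cl`, C9 is bonded to C1. In `COC(=O)[C@@:1]1(C)[CH:7]=[C:9](Cl)[N:8]=[N:5]1`, C9 is bonded to N8. For the energy of forming these rings, the reaction energy in electronic energy between the separate, relaxed molecules of the two sides at ωB97M-V/def2-TZVP//B3LYP-D3(BJ)/def2-SVP in the gas phase on the substituted carbon at carbon path, -54.4 kcal/mol, and that on the substituted carbon at nitrogen path, -54.3 kcal/mol, are about the same.

One pair of barriers remains for me to read. The barrier in electronic energy above the separated molecules at B3LYP-D3(BJ)/def2-SVP in the gas phase on the substituted carbon at carbon path, 13.2 kcal/mol, and that on the substituted carbon at nitrogen path, 14.0 kcal/mol, are about the same.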